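`[Au+:5]<-1(<-[C:3](C)#[C:4]1c1c([NH2:1])nc(COc2cc3n(CCCC3)n2)cc1)<-[C:2]1N(C)C(=C(N1C)C)C`

How high is the barrier when the amino nitrogen N1 closes onto the alkyne carbon C3 in this gold complex?

`[Au+:5]<-1(<-[C:3](C)#[C:4]1c1c([NH2:1])nc(COc2cc3n(CCCC3)n2)cc1)<-[C:2]1N(C)C(=C(N1C)C)C>>[Au:5]([C:4]1=[C:3](C)[NH2+:1]c2c1ccc(COc1nn3c(c1)CCCC3)n2)<-[C:2]1N(C)C(=C(C)N1C)C`

The step is the attack of an ortho heteroatom on an aryl alkyne bound to gold. An arrow in the drawing marks a ligand atom that lends electrons to the metal, and arrows from neighbouring carbons stand for one side-on hold. The ligands of Au5 at the start include a tetramethyl imidazolylidene carbene, bound through C2. The other hold on Au5 is the alkyne C3-C4, which bears a methyl group on C3 and a pyridine ring on C4. As the drawing has it, C3-N1 forms while Au5-C3 breaks. The closure builds a ring of C3, C4, N1 and two pyridine carbons, and Au5 ends on C4 and C2. The neural network potential OrbMol v2 provided both energies and geometries. The complex holds a single positive charge overall, and the counterion was left out.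

The forecaster had the drawing, the kind of step, the method and a note on the starting form, but no number. The forecaster pictured gold holding the alkyne side-on and judged that the strongly donating carbene left this cationic fragment only moderately electrophilic, though still able to activate the triple bond. It rated N1 a poor nucleophile, its lone pair being delocalised into the electron-poor pyridine ring, and the attack had to sacrifice that conjugation. It reasoned that the tether forced an endo closure onto C3, with a tight attack angle and a strong bend in the alkyne, while the methyl group added slight crowding but helped carry the positive charge building at C3. As the new bond formed, gold was taken to slip toward C4 and become a sigma-bound vinyl centre. The forecaster judged that, with no base present, the protons stayed on N1 and left a localised ammonium charge beside the pyridine ring, a penalty only partly offset by the new gold-carbon and carbon-nitrogen bonds. The forecaster therefore judged the step mildly uphill with a substantial barrier, and it took an uphill step to imply a fairly late saddle point.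

OrbMol v2 approximates ωB97M-V/def2-TZVPD; a small network taught at this level on like steps corrected its electronic energies. Zero-point energy is left out of the electronic energies. Gas-phase electronic energy is meant, measured from the starting minimum. The step passes over a 15.0 kcal/mol barrier. The path was traced from a single initial conformer. Counted from the start, the final form is 8.0 kcal/mol lower. The final form faces an activation barrier of 23.0 kcal/mol for the way back. Only this step of the cycle was calculated. At the top C3-N1 is 2.29 Å, at the finish 1.51 Å. Au5-C3 goes from 2.23 Å at the outset to 2.71 Å at the top and to 3.05 Å at the finish. Au5-C4 moves from 2.22 Å at the outset to 2.09 Å at the top and to 2.05 Å at the finish. At the outset C4-C3 is 1.23 Å, at the top 1.26 Å, at the finish 1.34 Å. The angle Au5-C4-C3 runs from 74° through 105° at the top to 127°. At the top the angle C2-Au5-C4 is 177°, at the finish 180°. The forecast of 23.0 kcal/mol for the barrier ended up 8.0 kcal/mol too high. For the end minus the start the forecast came to 8.0 kcal/mol, 16.0 kcal/mol too high. On C3-N1 at the saddle point the forecaster named 1.85 Å, which is 0.44 Å too short. The guess for Au5-C3 in the transition structure, 2.70 Å, ended up 0.01 Å too short.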